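`C[C:13]1=[CH:1][CH2:3][CH2:6][CH:4]=[C:2]1c1ccoc1.[CH:9]#[CH:12]`

Note to self, for later. Bonds to make: H3-C9 and H6-C12. Bonds to break: H3-C3 and C6-H6. The step as drawn: `C[C:13]1=[CH:1][CH2:3][CH2:6][CH:4]=[C:2]1c1ccoc1.[CH:9]#[CH:12]>>C[c:13]1[cH:1][cH:3][cH:6][cH:4][c:2]1-c1ccoc1.[CH2:9]=[CH2:12]`. As drawn, from left to right, this step is a transfer of two hydrogens from a cyclohexadiene to an alkyne, drawn as one step.

Reading the drawing, left side: `C[C:13]1=[CH:1][CH2:3][CH2:6][CH:4]=[C:2]1c1ccoc1` is a six-membered ring of C13, C1, C3, C6, C4 and C2, with double bonds drawn between C13 and C1 and between C4 and C2. C13 carries a methyl group and C2 carries a furan ring. C3 and C6 are neighbours in the ring, and each has two hydrogens as drawn: one of those on C3 is H3, one of those on C6 is H6. The other molecule, `[CH:9]#[CH:12]`, is two carbons, C9 and C12, joined by a triple bond. Right side: `C[c:13]1[cH:1][cH:3][cH:6][cH:4][c:2]1-c1ccoc1` has a benzene ring in place of that ring, with the methyl group and the furan ring still on it, and `[CH2:9]=[CH2:12]` has C9 and C12 joined by a double bond, with the former H3 on C9 and the former H6 on C12. So H3 travels from C3 to C9, and H6 travels from C6 to C12.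

Two conventions to keep straight. Energies are given in electronic energy at B3LYP-D3(BJ)/def2-SVP in the gas phase and a barrier is counted from the complex of the two partners, unless something else is named. Alongside that, charges are IAO charges and bond orders are Wiberg bond orders in the IAO basis.

The atoms to watch along the path are H3 and H6, each with the ring carbon it leaves and the carbon it goes to. 26% into the stretch of the path in which the bonds change, the electronic energy at B3LYP-D3(BJ)/def2-SVP in the gas phase stands at 21.1 kcal/mol above the complex of the two partners; H3-C9 is 1.76 Å long (bond order 0.10), H6-C12 is 1.76 Å long (0.10), H3-C3 is 1.12 Å long (0.83), C6-H6 is 1.12 Å long (0.83).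

Where does the transition state lie on this path? The transition state comes at 49% of the stretch of the path in which the bonds change. How high is that point? The calculation gives a barrier of 28.0 kcal/mol at B3LYP-D3(BJ)/def2-SVP in the gas phase, in electronic energy, above the complex of the two partners, and beside it stands a barrier of 37.7 kcal/mol at ωB97M-V/def2-TZVP//B3LYP-D3(BJ)/def2-SVP in the gas phase, in electronic energy, above the complex of the two partners.

How far have the bonds come at that point? Judged by how far the bond changes have come at the transition state, 34% on average (under 40% early, over 60% late), the transition state is early; the per cent of the stretch says where it lies on the way, which is another measure. Is any of the four bonds ahead of the others there? At the transition state, H3-C9, H6-C12, H3-C3 and C6-H6 are about equally far along.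

And along the path, do H3-C9 and H6-C12 change together or one after the other, and how about C6-H6 and H3-C3? Along the path H6-C12 and H3-C9 change together, and along the path C6-H6 and H3-C3 change together. Along the path the bonds change in one stage.

Then the same four bonds again: H3-C9, H6-C12, H3-C3 and C6-H6. 74% into the stretch of the path in which the bonds change, the electronic energy at B3LYP-D3(BJ)/def2-SVP in the gas phase stands at 5.5 kcal/mol below the complex of the two partners; H3-C9 is 1.13 Å long (bond order 0.80), H6-C12 is 1.13 Å long (0.81), H3-C3 is 1.64 Å long (0.14), C6-H6 is 1.64 Å long (0.13).

At 74% of that stretch the path is not yet at its end: the energy there lies 49.8 kcal/mol above the minimum at the product end of the path. The step has a reaction energy of -55.3 kcal/mol at B3LYP-D3(BJ)/def2-SVP in the gas phase, in electronic energy, between the minima at the two ends of the path.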